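The starting molecule `C/[N:2]=[C:1](\C)[O:9][c:5]1ccccc1C` has a central carbon, C1, that bears a methyl group, is double-bonded to N2 and is single-bonded to O9. N2 carries a methyl group of its own. O9 links C1 to the ring carbon C5, and the ring position next to C5 carries another methyl group. The ring stays a six-membered carbon ring on both sides of the reaction.

In the product `C[C:1](=[O:9])[N:2](C)[c:5]1ccccc1C`, C5 is bound to N2 and O9 sits on C1 alone. So C5-N2 forms and C5-O9 breaks, while O9-C1 rises to a double bond and C1-N2 drops to a single bond.

How hard should this shift be? The forecaster reasoned that N2 would have to attack C5 of an unactivated ring. It judged the imine nitrogen a modest nucleophile. The forecaster thought the ortho methyl group would offer the ring no help and would stand in the way of N2. The forecaster concluded that the step would be demanding.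

What should the path look like? The forecaster expected N2 to reach C5 first, with C5-N2 running ahead of the cleavage of C5-O9. It reasoned that the attack would give an adduct at C5 that expels O9 only afterwards. The transition state should sit roughly midway between reactant and product. The path should show two stages of addition then elimination over a single saddle point.

Now the path itself. What follows is electronic energy at B3LYP-D3(BJ)/def2-SVP in the gas phase wherever nothing else is named, with each barrier counted from the minimum at the reactant end of the path. The bond orders are of Wiberg's kind, in the IAO basis.

On the climb, the place to look is C5, with its bonds to N2 and O9. At 26% of the stretch of the path in which the bonds change the electronic energy at B3LYP-D3(BJ)/def2-SVP in the gas phase is 34.0 kcal/mol above the minimum at the reactant end of the path, with C5-N2 at 2.02 Å (bond order 0.23), C5-O9 at 1.57 Å (0.79).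

Where does the saddle point lie? The transition state comes at 46% of the stretch of the path in which the bonds change. On its position, the blind forecast that the transition state would be central holds: judged by how far the bond changes have come, the transition state is central.

How high is it? The calculation gives a barrier in electronic energy above the minimum at the reactant end of the path at B3LYP-D3(BJ)/def2-SVP in the gas phase that comes to 41.5 kcal/mol. Beside it stands a barrier in electronic energy above the minimum at the reactant end of the path at ωB97M-V/def2-TZVP//B3LYP-D3(BJ)/def2-SVP in the gas phase that comes to 42.5 kcal/mol. The blind forecast of 42.0 kcal/mol for the barrier in electronic energy above the minimum at the reactant end of the path at B3LYP-D3(BJ)/def2-SVP in the gas phase was 0.5 kcal/mol too high, which counts as a hit.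

Just past the saddle point, the same two bonds on C5 are the ones to look at again. At 50% of the stretch of the path in which the bonds change the electronic energy at B3LYP-D3(BJ)/def2-SVP in the gas phase is 41.1 kcal/mol above the minimum at the reactant end of the path, with C5-N2 at 1.83 Å (bond order 0.56), C5-O9 at 1.79 Å (0.48).

Do the two bonds on C5 change together or one after the other? C5-N2 reaches half of its change at 46% of the stretch of the path in which the bonds change, and C5-O9 reaches half of its change at 49% of that stretch. The blind forecast that C5-N2 would change before C5-O9 along the path stays open: the calculation does not settle it.

One question remains, the shape of the path. Here, the forecast that the path would run in two stages does not hold: along the path the bonds change in one stage.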